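At the reactant end of the path stands `C=[C:9]([O:6]C)/[CH:4]=[O+:7]\[C-:8](C)C`. Its backbone runs from a terminal methylene group to C9, from C9 to C4, from C4 to O7 and from O7 to C8. C9 carries a methoxy group through O6. O7 is drawn with a positive formal charge and C8, which bears two methyl groups, with a negative one. O6 and C8 are joined by no bond in this drawing.

The product is `C=[C:9]=[CH:4][O:7][C:8](C)(C)[O:6]C`. Here O6, still carrying its methyl group, is attached to C8, and C9 has become the middle carbon of an allene. The whole change reads `C=[C:9]([O:6]C)/[CH:4]=[O+:7]\[C-:8](C)C>>C=[C:9]=[CH:4][O:7][C:8](C)(C)[O:6]C`. The methoxy group moves from one end of the chain C9, C4, O7, C8 to the other.

Two bonds carry this transfer. C8-O6 forms. O6-C9 breaks. C4-C9 rises to a double bond as drawn, while C4-O7 drops to a single bond. The reacting atoms O6, C9, C4, O7 and C8 form a ring of five atoms at the transition state.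

Several things are open. How long are the two bonds to O6 at points along the way? Where on the path does the transition state lie? How high is the barrier? Do the bonds change in one go or in separate phases?

Two conventions come before any number. On the bonding, by bond order is meant the Wiberg bond order in the IAO basis, by charge the IAO charge. On the energies, what follows is electronic energy at B3LYP-D3(BJ)/def2-SVP in the gas phase wherever nothing else is named, with each barrier counted from the minimum at the reactant end of the path.

The place to look now is O6, which sits between its old partner C9 and its new partner C8. The question is how long each of its two contacts is, and what the energy is there. The calculation finds that 24% into the stretch of the path in which the bonds change, the electronic energy at B3LYP-D3(BJ)/def2-SVP in the gas phase stands at 20.2 kcal/mol above the minimum at the reactant end of the path; C8-O6 is 2.05 Å long (bond order 0.20), O6-C9 is 1.43 Å long (0.90).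

Next comes the position of the saddle point. Along the computed path, the transition state lies at 57% of the stretch of the path in which the bonds change. By a second measure, judged by how far the bond changes have come, the transition state is central.

What does O6 look like at that place, held between two carbon atoms? At the top, 57% into the stretch of the path in which the bonds change, the electronic energy at B3LYP-D3(BJ)/def2-SVP in the gas phase stands at 27.1 kcal/mol above the minimum at the reactant end of the path; C8-O6 is 1.63 Å long (bond order 0.64), O6-C9 is 1.56 Å long (0.73). On the two bonds set side by side there, C8-O6 is further along than O6-C9 at the transition state.

Each of the two bonds also has its own midpoint on the path. For the new bond, C8-O6 reaches half of its change at 45% of the stretch of the path in which the bonds change. For the old one, O6-C9 reaches half of its change at 69% of that stretch.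

Does the path show separate phases of bond change? In the computed profile, along the path the bonds change in one stage.

How high is the climb? The path itself has a barrier in electronic energy above the minimum at the reactant end of the path at B3LYP-D3(BJ)/def2-SVP in the gas phase that comes to 27.1 kcal/mol. An energy evaluated again on the same geometries yields a barrier in electronic energy above the minimum at the reactant end of the path at ωB97M-V/def2-TZVP//B3LYP-D3(BJ)/def2-SVP in the gas phase that comes to 14.5 kcal/mol.

What remains is the product end, where the thing to inspect is again O6 and its distances to C8 and C9, beside the energy. There, 98% into the stretch of the path in which the bonds change, the electronic energy at B3LYP-D3(BJ)/def2-SVP in the gas phase stands at 7.4 kcal/mol below the minimum at the reactant end of the path; C8-O6 is 1.42 Å long (bond order 0.94), O6-C9 is 2.08 Å long (0.09).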